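The bonds to make and break in `COc1ccccc1[N+:7]([CH-:9][CH:4]=[CH2:5])=[CH2:1]>>COc1ccccc1[N:7]1[CH:9]=[CH:4][CH2:5][CH2:1]1`: C1-C5 forms, and it is the one new bond. N7-C1 drops to a single bond, C4-C5 drops to a single bond, and C9-C4 rises to a double bond. The reactant as drawn has a formal plus on N7 and a formal minus on C9, and the product `COc1ccccc1[N:7]1[CH:9]=[CH:4][CH2:5][CH2:1]1` carries neither charge. The product holds a five-membered ring. The aryl ring with its methoxy group hangs on N7 on both sides of the arrow.

As drawn, from left to right, this step is a 1,5-electrocyclisation of a C-vinyl azomethine ylide.

What I want from these notes: how high is the climb to the saddle point, and which number gets to be called the barrier? One saddle point, several honest numbers. Which kind of energy, and counted from where?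

The level is ωB97M-V/def2-TZVP//B3LYP-D3(BJ)/def2-SVP in the gas phase and the energies are given in electronic energy, unless something else is named; a barrier is counted from the reactant at its lowest located minimum. On that footing the calculation gives an 8.8 kcal/mol barrier in electronic energy above the reactant at its lowest located minimum at ωB97M-V/def2-TZVP//B3LYP-D3(BJ)/def2-SVP in the gas phase.

Now walk through the kinds of energy one at a time, starting from that bare figure. Zero-point energy is the next term, and the saddle point comes out with an 8.9 kcal/mol barrier in electronic energy with zero-point energy above the reactant at its lowest located minimum at ωB97M-V/def2-TZVP//B3LYP-D3(BJ)/def2-SVP in the gas phase. For the enthalpy, I note an 8.2 kcal/mol barrier in enthalpy above the reactant at its lowest located minimum at ωB97M-V/def2-TZVP//B3LYP-D3(BJ)/def2-SVP in the gas phase. Free energy is next, and the harmonic treatment has a 10.1 kcal/mol barrier in free energy (harmonic, 1 atm) above the reactant at its lowest located minimum at ωB97M-V/def2-TZVP//B3LYP-D3(BJ)/def2-SVP in the gas phase. Going from electronic energy to free energy (harmonic, 1 atm) at B3LYP-D3(BJ)/def2-SVP in the gas phase raises the barrier, counted from the reactant at its lowest located minimum, by 1.3 kcal/mol. Treating the low modes separately yields a 9.7 kcal/mol barrier in free energy (low modes after Grimme, 1 atm) above the reactant at its lowest located minimum at ωB97M-V/def2-TZVP//B3LYP-D3(BJ)/def2-SVP in the gas phase.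

The standard state is the reference a free energy is quoted for: a fixed concentration for dissolved species, a fixed pressure for gases. On the concentration reference, the harmonic treatment has a 10.1 kcal/mol barrier in free energy (harmonic, 1 M) above the reactant at its lowest located minimum at ωB97M-V/def2-TZVP//B3LYP-D3(BJ)/def2-SVP in the gas phase. The treatment of the low modes on that reference has a 9.7 kcal/mol barrier in free energy (low modes after Grimme, 1 M) above the reactant at its lowest located minimum at ωB97M-V/def2-TZVP//B3LYP-D3(BJ)/def2-SVP in the gas phase.

Now the starting point of the count. This step has one reactant and no partner to separate from, so there is no complex to deal with. The minimum at the reactant end of the path is a starting point of its own, and it belongs in these notes beside the lowest minimum of the reactant. The saddle point has an 8.8 kcal/mol barrier in electronic energy above the minimum at the reactant end of the path at ωB97M-V/def2-TZVP//B3LYP-D3(BJ)/def2-SVP in the gas phase.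

Last question: where does the step lead?

The step ends with a -46.1 kcal/mol reaction energy in electronic energy between the minima at the two ends of the path at ωB97M-V/def2-TZVP//B3LYP-D3(BJ)/def2-SVP in the gas phase.

The path also carries a -40.9 kcal/mol reaction energy in electronic energy between the minima at the two ends of the path at B3LYP-D3(BJ)/def2-SVP in the gas phase.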